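The diene `C[C:2](=[CH2:9])[C:6](F)=[CH2:7]` carries a methyl group on C2 and a fluorine on C6, while its two ends, C9 and C7, are plain methylene carbons. Its partner `COC(=O)[CH:8]=[O:4]` is an aldehyde whose carbonyl carbon C8 bears a hydrogen and a methyl ester group; O4 is the aldehyde oxygen. To reach `COC(=O)[C@H:8]1[CH2:9][C:2](C)=[C:6](F)[CH2:7][O:4]1`, the bond C9-C8 forms and the bond C7-O4 forms. C2-C6 rises to a double bond. C9-C2 drops to a single bond, C6-C7 drops to a single bond and C8-O4 drops to a single bond. The methyl group and the fluorine thus end up on the one double bond that remains between carbon atoms, and the ester group stands on the carbon next to the ring oxygen. At the saddle point the reacting atoms form a ring of six atoms, and its shape is exo.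

How high is the barrier of this step, and by how much does the number differ when the energy is taken at another level? For what comes next, the level is B3LYP-D3(BJ)/def2-SVP in the gas phase and the energies are given in electronic energy, unless something else is named; a barrier is counted from the separated molecules. The saddle point and the minima on both sides were optimised at B3LYP-D3(BJ)/def2-SVP; the two other levels are single points on those structures. With the triple-zeta Pople basis, going from B3LYP-D3(BJ)/def2-SVP to M06-2X/6-311+G(d,p)//B3LYP-D3(BJ)/def2-SVP, in electronic energy in the gas phase, raises the barrier, counted from the separated molecules, by 5.0 kcal/mol. With the other basis set, going from B3LYP-D3(BJ)/def2-SVP to M06-2X/def2-TZVP//B3LYP-D3(BJ)/def2-SVP, in electronic energy in the gas phase, raises the barrier, counted from the separated molecules, by 6.3 kcal/mol.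

What are the barriers themselves? In the same order of levels, the barrier in electronic energy above the separated molecules in the gas phase, always with the saddle point and the minima on both sides as optimised at B3LYP-D3(BJ)/def2-SVP, comes to 14.3 kcal/mol at B3LYP-D3(BJ)/def2-SVP, 19.3 kcal/mol at M06-2X/6-311+G(d,p) and 20.6 kcal/mol at M06-2X/def2-TZVP.

What does each level give for the reaction energy? At the geometry's own level the calculation finds a -32.5 kcal/mol reaction energy in electronic energy between the separate, relaxed molecules of the two sides at B3LYP-D3(BJ)/def2-SVP in the gas phase. The second level has a -33.4 kcal/mol reaction energy in electronic energy between the separate, relaxed molecules of the two sides at M06-2X/6-311+G(d,p)//B3LYP-D3(BJ)/def2-SVP in the gas phase. The third yields a -32.5 kcal/mol reaction energy in electronic energy between the separate, relaxed molecules of the two sides at M06-2X/def2-TZVP//B3LYP-D3(BJ)/def2-SVP in the gas phase.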